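`C[SiH:7](C)[O:5]/[CH:8]=[CH:1]\[CH:2]=[N:4]\c1cccc(Cl)c1`

We have one bond to make and one to break on this board: N4-Si7 forms and O5-Si7 breaks, in the step `C[SiH:7](C)[O:5]/[CH:8]=[CH:1]\[CH:2]=[N:4]\c1cccc(Cl)c1>>C[SiH:7](C)[N:4](c1cccc(Cl)c1)/[CH:2]=[CH:1]\[CH:8]=[O:5]`. Let us read the left side along the chain. Si7 carries two methyl groups and a hydrogen and is bonded to O5. O5 stands on C8, C8 is double-bonded to C1, C1 is joined by a single bond to C2, and C2 is double-bonded to N4, which carries the chlorophenyl group.

Now the right side. N4 holds three neighbours: Si7, the chlorophenyl group and C2. C2-C1 rises to a double bond and C8-O5 rises to a double bond, while N4-C2 drops to a single bond and C1-C8 drops to a single bond. So the silyl group has moved from O5 at one end of the chain to N4 at the other, and the double bonds have changed places along the way. The step drawn here, read from left to right, is a 1,5-shift of a silyl group from oxygen to nitrogen.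

We optimise the saddle point and the minima on both sides at B3LYP-D3(BJ)/def2-SVP, and every other level on our board is a single point on those geometries. Our questions go up next to the structures. How high is the barrier at the geometry's own level? What do the other levels give for this same saddle point? Which way does each number shift, and by how much?

What follows is electronic energy at B3LYP-D3(BJ)/def2-SVP in the gas phase wherever nothing else is named, with each barrier counted from the reactant at its lowest located minimum. At the geometry's own level, we write down a 7.5 kcal/mol barrier in electronic energy above the reactant at its lowest located minimum at B3LYP-D3(BJ)/def2-SVP in the gas phase. With the basis set changed, the second line on our board carries an 8.6 kcal/mol barrier in electronic energy above the reactant at its lowest located minimum at B3LYP-D3(BJ)/def2-TZVP//B3LYP-D3(BJ)/def2-SVP in the gas phase. The third line holds an 8.5 kcal/mol barrier in electronic energy above the reactant at its lowest located minimum at M06-2X/6-311+G(d,p)//B3LYP-D3(BJ)/def2-SVP in the gas phase. The fourth line holds a 6.9 kcal/mol barrier in electronic energy above the reactant at its lowest located minimum at ωB97M-V/def2-TZVP//B3LYP-D3(BJ)/def2-SVP in the gas phase.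

Now the reaction energies, in a column of their own. Beside the barrier on the first line, we put a reaction energy in electronic energy between the separate, relaxed molecules of the two sides at B3LYP-D3(BJ)/def2-SVP in the gas phase that comes to 2.3 kcal/mol. The second line takes a reaction energy in electronic energy between the separate, relaxed molecules of the two sides at B3LYP-D3(BJ)/def2-TZVP//B3LYP-D3(BJ)/def2-SVP in the gas phase that comes to 3.8 kcal/mol. On the third line stands a reaction energy in electronic energy between the separate, relaxed molecules of the two sides at M06-2X/6-311+G(d,p)//B3LYP-D3(BJ)/def2-SVP in the gas phase that comes to 2.5 kcal/mol. The fourth line ends the column with a reaction energy in electronic energy between the separate, relaxed molecules of the two sides at ωB97M-V/def2-TZVP//B3LYP-D3(BJ)/def2-SVP in the gas phase that comes to 2.7 kcal/mol.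

Back to the barriers, and to how each line stands against the first, taken in the same order. On the second line, set against B3LYP-D3(BJ)/def2-SVP, B3LYP-D3(BJ)/def2-TZVP//B3LYP-D3(BJ)/def2-SVP raises the barrier, counted from the reactant at its lowest located minimum, by 1.1 kcal/mol, both in electronic energy in the gas phase. On the third line, set against B3LYP-D3(BJ)/def2-SVP, M06-2X/6-311+G(d,p)//B3LYP-D3(BJ)/def2-SVP moves the barrier, counted from the reactant at its lowest located minimum, by 1.0 kcal/mol, which counts as about the same, both in electronic energy in the gas phase. On the fourth line, set against B3LYP-D3(BJ)/def2-SVP, ωB97M-V/def2-TZVP//B3LYP-D3(BJ)/def2-SVP moves the barrier, counted from the reactant at its lowest located minimum, by 0.7 kcal/mol, which counts as about the same, both in electronic energy in the gas phase.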